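`N[CH-:4][NH+:3]=[CH2:9].O[CH3:8]`

Notes on this step, drawing first. An amino group sits on C4, N3 sits next to it, and a methylene end, C9, is double-bonded to N3; in the other molecule a hydroxyl group sits on C8. The whole step as drawn: `N[CH-:4][NH+:3]=[CH2:9].O[CH3:8]>>N[CH2:4][NH:3][CH2:9][CH2:8]O`. The steps of one class all share one pattern of changing bonds between the same elements; in this step a carbon-carbon bond forms, a carbon-hydrogen bond forms, a carbon-hydrogen bond breaks and a carbon-nitrogen double bond becomes a single bond; the members are steps that start from two molecules, taken from a public data set and computed anew. The class takes in which changing bonds share an atom and leaves out all else in a structure; in size the members go up to 9 non-hydrogen atoms. The first molecule, `[CH2:9]=[NH+:3][CH-:4]N`, is an open chain of four non-hydrogen atoms with two formal charges: minus on C4, which bears one hydrogen, and plus on N3, which bears one hydrogen as well. The second, `[CH3:8]O`, is methanol; C8 carries three hydrogens, and H8 is the one that reacts. H8 goes from C8 to C4: C8-H8 breaks and C4-H8 forms. In the same step C8-C9 forms, joining the methanol carbon to the methylene end, and C9-N3 drops to a single bond. At the saddle point C4, N3, C9, C8 and H8 form a ring of five atoms. New in `N[CH2:4][NH:3][CH2:9][CH2:8]O` are the C8-C9 and C4-H8 bonds. C4 now bears two hydrogens and stands between the amino group and N3, N3 is a neutral nitrogen with one hydrogen, and C9 and C8 are both methylene carbons, with C8 carrying the hydroxyl group. Both barriers are electronic energies in the gas phase, counted from the separated molecules, on geometries from B3LYP-D3(BJ)/def2-SVP. 36.3 kcal/mol at M06-2X/def2-TZVP, 35.4 kcal/mol at ωB97M-V/def2-TZVP: this step's barrier moves by -0.9 kcal/mol between the two. Among the 54 steps of its class computed alike the median move is -1.4 kcal/mol; between -2.1 kcal/mol and -0.5 kcal/mol lie eight of ten: this step lies inside that span. The barrier at ωB97M-V/def2-TZVP of a next step computed alike is estimated by its barrier at M06-2X/def2-TZVP with the class's median added, give or take 0.9 kcal/mol: of the steps counted, eight of ten or more bear that out. Taken as it is, this step's barrier at M06-2X/def2-TZVP misses the one at ωB97M-V/def2-TZVP by 0.9 kcal/mol; the sum with the median, 34.9 kcal/mol, is 0.5 kcal/mol off, within the allowance. The 54 steps counted include this step.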